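`CC(C)[C:2](=[O:7])/[CH:3]=[CH:4]\[O:9][SiH:8](C)C`

An isopropyl group sits on the carbonyl carbon C2 and a dimethylsilyl group sits on the oxygen O9 in the reactant of `CC(C)[C:2](=[O:7])/[CH:3]=[CH:4]\[O:9][SiH:8](C)C>>CC(C)/[C:2]([O:7][SiH:8](C)C)=[CH:3]/[CH:4]=[O:9]`. C2 carries O7 as its carbonyl oxygen, C3 and C4 each carry one hydrogen and are joined by a carbon-carbon double bond, and C4 holds O9. Read along the chain, O7, C2, C3, C4 and O9 make five atoms, with silicon at the O9 end. Si8 keeps its hydrogen and its two methyl groups on both sides of the arrow. Across the arrow, O7-Si8 forms and O9-Si8 breaks. In the drawn product C2-C3 rises to a double bond and C4-O9 rises to a double bond, while O7-C2 drops to a single bond and C3-C4 drops to a single bond. As drawn, from left to right, this step is a 1,5-shift of a silyl group between the two oxygens of a silyl enol ether of a 1,3-dicarbonyl compound.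

The saddle point between these two structures and the minima on both sides were optimised at B3LYP-D3(BJ)/def2-SVP, and the other levels here are single points on those geometries. Several questions are open. How high is the barrier for the passage of Si8 from O9 to O7 at the geometry's own level? What does each single-point level give for this saddle point? How far does each of those barriers lie from the number at the geometry's own level?

What follows is electronic energy at B3LYP-D3(BJ)/def2-SVP in the gas phase wherever nothing else is named, with each barrier counted from the reactant at its lowest located minimum. The passage of the silyl group meets a barrier of 7.5 kcal/mol at B3LYP-D3(BJ)/def2-SVP in the gas phase, in electronic energy, above the reactant at its lowest located minimum. The first single point assigns this saddle point a barrier of 7.4 kcal/mol at B3LYP/6-31G(d)//B3LYP-D3(BJ)/def2-SVP in the gas phase, in electronic energy, above the reactant at its lowest located minimum. The second assigns it a barrier of 6.6 kcal/mol at B3LYP-D3(BJ)/6-31G(d)//B3LYP-D3(BJ)/def2-SVP in the gas phase, in electronic energy, above the reactant at its lowest located minimum. The third assigns it a barrier of 8.4 kcal/mol at B3LYP-D3(BJ)/def2-TZVP//B3LYP-D3(BJ)/def2-SVP in the gas phase, in electronic energy, above the reactant at its lowest located minimum. Two further single points complete the set. One of them assigns a barrier of 7.6 kcal/mol at M06-2X/6-31G(d)//B3LYP-D3(BJ)/def2-SVP in the gas phase, in electronic energy, above the reactant at its lowest located minimum. The other assigns a barrier of 9.2 kcal/mol at M06-2X/def2-TZVP//B3LYP-D3(BJ)/def2-SVP in the gas phase, in electronic energy, above the reactant at its lowest located minimum.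

The two ends of the path come next. The step from one silyl ether to the other carries a -0.3 kcal/mol reaction energy at B3LYP-D3(BJ)/def2-SVP in the gas phase, in electronic energy, between the reactant and the product, each at its lowest located minimum. The first single point carries a 0.7 kcal/mol reaction energy at B3LYP/6-31G(d)//B3LYP-D3(BJ)/def2-SVP in the gas phase, in electronic energy, between the reactant and the product, each at its lowest located minimum, and the second carries a -0.6 kcal/mol reaction energy at B3LYP-D3(BJ)/6-31G(d)//B3LYP-D3(BJ)/def2-SVP in the gas phase, in electronic energy, between the reactant and the product, each at its lowest located minimum. The third carries a -0.1 kcal/mol reaction energy at B3LYP-D3(BJ)/def2-TZVP//B3LYP-D3(BJ)/def2-SVP in the gas phase, in electronic energy, between the reactant and the product, each at its lowest located minimum. The remaining two carry a 0.3 kcal/mol reaction energy at M06-2X/6-31G(d)//B3LYP-D3(BJ)/def2-SVP in the gas phase, in electronic energy, between the reactant and the product, each at its lowest located minimum and a 0.8 kcal/mol reaction energy at M06-2X/def2-TZVP//B3LYP-D3(BJ)/def2-SVP in the gas phase, in electronic energy, between the reactant and the product, each at its lowest located minimum.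

What remains is the distance of each barrier from the geometry's own number, taken in the same order of levels. For the first single point, from B3LYP-D3(BJ)/def2-SVP to B3LYP/6-31G(d)//B3LYP-D3(BJ)/def2-SVP the barrier, counted from the reactant at its lowest located minimum, moves by 0.1 kcal/mol, which counts as about the same; both barriers are in electronic energy in the gas phase. For the second, from B3LYP-D3(BJ)/def2-SVP to B3LYP-D3(BJ)/6-31G(d)//B3LYP-D3(BJ)/def2-SVP the barrier, counted from the reactant at its lowest located minimum, moves by 0.9 kcal/mol, which counts as about the same; both barriers are in electronic energy in the gas phase. For the third, from B3LYP-D3(BJ)/def2-SVP to B3LYP-D3(BJ)/def2-TZVP//B3LYP-D3(BJ)/def2-SVP the barrier, counted from the reactant at its lowest located minimum, moves by 0.9 kcal/mol, which counts as about the same; both barriers are in electronic energy in the gas phase. For the fourth, from B3LYP-D3(BJ)/def2-SVP to M06-2X/6-31G(d)//B3LYP-D3(BJ)/def2-SVP the barrier, counted from the reactant at its lowest located minimum, moves by 0.1 kcal/mol, which counts as about the same; both barriers are in electronic energy in the gas phase. For the fifth, from B3LYP-D3(BJ)/def2-SVP to M06-2X/def2-TZVP//B3LYP-D3(BJ)/def2-SVP the barrier, counted from the reactant at its lowest located minimum, rises by 1.7 kcal/mol; both barriers are in electronic energy in the gas phase.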